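`CC(C)O[C@H:7](C)[C:1](=O)[N:3]=[N+:5]=[N-:8]`

Take the bonds C7-N3, C7-C1 and N3-N5 and find them in the step in front of you: `CC(C)O[C@H:7](C)[C:1](=O)[N:3]=[N+:5]=[N-:8]>>CC(C)O[C@H:7](C)[N:3]=[C:1]=O.[N:5]#[N:8]`. As drawn, from left to right, this step is a Curtius rearrangement. What stands on the left? You have a single molecule, an acyl azide. Its carbonyl carbon, C1, holds an oxygen by a double bond and is joined to C7 on one side and to N3 on the other. The azide chain runs from N3 through N5 to N8, with a formal plus charge on N5 and a formal minus charge on N8. C7 is a stereocentre, and it carries a hydrogen, a methyl group and the oxygen of an isopropoxy group. And on the right? You have two molecules, an isocyanate and molecular nitrogen. Which bond is new? C7-N3 forms, and it joins the stereocentre to nitrogen. Which bonds are gone? C7-C1 breaks, and N3-N5 breaks. C1-N3 rises to a double bond, and C1 now stands between N3 and the oxygen, doubly bonded to each. N5 and N8 make up the nitrogen molecule: the N5-N8 bond is drawn triple there, and both atoms are neutral. Each reaction energy is taken between the separate, relaxed molecules of the two sides; all energies are electronic energies in the gas phase; only the level of the energy changes: the geometries are those of B3LYP-D3(BJ)/def2-SVP. From B3LYP/def2-SVP to B3LYP-D3(BJ)/def2-SVP this step's reaction energy goes from -52.8 kcal/mol to -49.5 kcal/mol, a shift of +3.3 kcal/mol. Among the 224 steps counted for this class, the median shift is +3.2 kcal/mol and eight of ten fall between +2.4 kcal/mol and +3.8 kcal/mol; this step, one of those counted, lies inside that span. For a further step in this class, its reaction energy at B3LYP/def2-SVP plus 3.2 kcal/mol stands for the one at B3LYP-D3(BJ)/def2-SVP, usually to within 0.8 kcal/mol, as far as that span reaches from the median; that margin is on the change of level alone. Applied to this step, the rule turns -52.8 kcal/mol into -49.6 kcal/mol (plus 3.2 kcal/mol); the value computed at B3LYP-D3(BJ)/def2-SVP is -49.5 kcal/mol; 0.1 kcal/mol apart, inside the margin.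

How often such an estimate holds was counted on some computed cases of the class; for further cases it may hold less often.

B3LYP-D3(BJ)/def2-SVP puts this step's reaction energy too high: on the same geometries ωB97M-V/def2-TZVP gives -58.8 kcal/mol.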